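How high is the barrier for this ring to get out of its chair? Start with the drawing.

`[CH2:7]1[N:4]([CH2:3][CH2:6][CH:1]([CH2:8]1)[C@@H:2](O)c1ccccc1)[C:9]([NH:5]c1ccc(cc1)OCC)=S`

The moving part is the six-membered ring itself, C7-C8-C1-C6-C3-N4. No bond forms or breaks: this is a piperidine ring moving out of its chair. C1 sits across the ring from N4 and carries C2, which holds a hydroxyl and a phenyl ring. N4 is bonded to C9, the thiocarbonyl carbon, and C9 also holds N5, which leads to a benzene ring with an ethoxy group at the opposite corner. The neural network potential OrbMol v2 provided the energies and coordinates.

The forecaster judged N4 to be no ordinary amine nitrogen: its lone pair ran into the thiocarbonyl at C9, which kept it almost planar and left that partial double bond intact through the motion. That flattened corner, the forecaster reasoned, made the torsions around N4 easier to distort, which put the barrier a little under that of plain cyclohexane, with the main cost coming from eclipsing along C7-C8 and C3-C6 in the half-chair-like region. The sulfur on one side and the aryl amino group on the other seemed to press on C3 and C7, and the forecaster thought twisting would relieve part of that and take something off the end-point energy. C2 looked cheap to carry, as a twist-boat offered it a pseudo-equatorial seat as long as it kept out of a flagpole position across the ring toward N4. The hydroxyl and phenyl groups were free to rotate away, the hydroxyl sat too far from the sulfur for a strong new contact, and the ethoxyphenyl group counted as a remote spectator. On those grounds the forecaster wrote down one figure for the barrier and one for the twist-boat above the chair.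

Now the calculation. In the chair, C2 on C1 is equatorial. The ring starts as a chair and ends as a boat-like form. Gas-phase electronic energy is meant, measured from the starting minimum, except where stated. The path crosses an 8.3 kcal/mol barrier in electronic energy. A single initial conformer stands behind the barrier. The guess for the barrier in electronic energy, 9.8 kcal/mol, proved 1.5 kcal/mol too high. The second minimum sits 3.6 kcal/mol above the first in electronic energy. The guess for end minus start in electronic energy, 4.5 kcal/mol, ended up 0.9 kcal/mol too high. Add a return barrier of 4.7 kcal/mol in electronic energy. The vibrational treatment gives 8.9 kcal/mol as the free energy of activation at 298 K (low modes treated after Grimme). In free energy at 298 K, the end minus the start is 4.0 kcal/mol.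

On to the geometry. The total of the bond angles around N4 is about 360° in the chair, 356° at the top of the barrier and about 360° in the boat-like form. The ring's puckering amplitude goes from 0.55 Å in the chair to 0.55 Å at the top of the barrier and to 0.71 Å in the boat-like form. The potential imitates ωB97M-V with def2-TZVPD. The departure from flat about C9-N4 is about 5° at the top of the barrier. The inverted chair lies beyond this step and was not calculated.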